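Take nothing on trust, and start with what the drawings alone can tell. Both paths begin from the same two molecules, `C[C:5](C)=[S+:2][O-:1]` and `C[C:9]#[C:6]c1ccc(F)cc1`. On both, the oxygen O1 and the carbon C5 of `C[C:5](C)=[S+:2][O-:1]` attach to the two carbons of the triple bond, C6 and C9. Two bonds form, and a ring of five atoms closes through C5, S2, O1, C6 and C9. C5-S2 drops to a single bond, and C6-C9 drops to a double bond. C5 carries two methyl groups, C6 carries the fluorophenyl group and C9 carries a methyl group.

The fork lies in the pairing: which carbon of the triple bond goes to C5, and which goes to O1? On path 2, C5-C6 and O1-C9 are the new bonds, as in `C[C:5](C)=[S+:2][O-:1].C[C:9]#[C:6]c1ccc(F)cc1>>C[C:5]1(C)[S:2][O:1][C:9](C)=[C:6]1c1ccc(F)cc1`, and the product is `C[C:9]1=[C:6](c2ccc(F)cc2)[C:5](C)(C)[S:2][O:1]1`. On path 1 the partners swap: C5-C9 and O1-C6 are the new bonds, as in `C[C:5](C)=[S+:2][O-:1].C[C:9]#[C:6]c1ccc(F)cc1>>C[C:5]1(C)[S:2][O:1][C:6](c2ccc(F)cc2)=[C:9]1C`, and the product is `CC1=C(c2ccc(F)cc2)OSC1(C)C`. The drawings stop there. How far have the new bonds come at each transition state? How high is each barrier? What sets the two saddle points apart?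

At each saddle point the reacting atoms form a ring of five atoms. Two things have to be known there: the lengths of the forming bonds and how far they have come. For the second of these, bond orders are Wiberg bond orders in the IAO basis, at B3LYP-D3(BJ)/def2-SVP. On path 2 the optimised structure has 2.37 Å for C5-C6 and 2.00 Å for O1-C9 at the transition state of path 2, and the two forming bonds have made 31% of their change in bond order on average. Path 1 needs the same two answers. Its optimised structure has 2.21 Å for C5-C9 and 2.23 Å for O1-C6 at the transition state of path 1, and the two forming bonds have made 30% of their change in bond order on average.

Geometry carries no energy, and the barriers still have to be brought in. How high is each one? A convention comes with the answer: energies are given in electronic energy at ωB97M-V/def2-TZVP//B3LYP-D3(BJ)/def2-SVP in the gas phase, unless something else is named, and a barrier is counted from the separated molecules. Setting the two paths side by side, from path 1 to path 2 the barrier in electronic energy above the separated molecules at ωB97M-V/def2-TZVP//B3LYP-D3(BJ)/def2-SVP in the gas phase goes down by 2.7 kcal/mol, from 26.0 kcal/mol to 23.3 kcal/mol. On these figures, path 2 is favoured over path 1, of the paths computed.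

A sceptic now asks what differs between the two saddle points. Is it the distance the forming bonds have travelled? The mean share of their change in bond order that the two forming bonds have made at the transition state of path 1, 30%, and that at the transition state of path 2, 31%, are about the same. How evenly do the two forming bonds move on each path? The synchronicity at the transition state of path 2, 0.92, is larger than that at the transition state of path 1, 0.82. Where do the saddle points lie along their paths? The transition state is early in both paths. And what of the two products? The reaction energy in electronic energy between the separate, relaxed molecules of the two sides at ωB97M-V/def2-TZVP//B3LYP-D3(BJ)/def2-SVP in the gas phase on path 1, -45.0 kcal/mol, is higher than that on path 2, -46.9 kcal/mol. One check remains: how far does the gap in the barriers hang on the method? The barrier in electronic energy above the separated molecules at B3LYP-D3(BJ)/def2-SVP in the gas phase on path 2, 13.1 kcal/mol, is lower than that on path 1, 15.7 kcal/mol.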